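`COC(=O)C[C@@:2]1(C)[CH2:4][C:8](=O)[O:9]1`

The bonds that have to be made and broken all lie at four atoms, C2, C4, C8 and O9, and you can read them off the reaction as drawn: `COC(=O)C[C@@:2]1(C)[CH2:4][C:8](=O)[O:9]1>>COC(=O)C[C:2](C)=[CH2:4].O=[C:8]=[O:9]`. What has to break? C4-C8 breaks, and C2-O9 breaks. Does a bond form between atoms that were apart? None does: C4 and C2 are joined in the reactant, and O9 and C8 are joined as well. What changes there is the bond order: C4-C2 rises to a double bond, and O9-C8 rises to a double bond.

Now look at the reactant, `COC(=O)C[C@@:2]1(C)[CH2:4][C:8](=O)[O:9]1`. It holds a four-membered lactone ring. Walk round that ring: C2 is bonded to C4, C4 to C8, C8 to O9, and O9 back to C2. What stands on each atom? C2 is a quaternary carbon and the one stereocentre as drawn: besides C4 and O9, it carries a methyl group and a methylene that leads to the methyl ester group. C4 is a methylene with two hydrogens. C8 is the carbonyl carbon, with a second oxygen on it by a double bond.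

What comes out when the ring opens? Two molecules do. One is carbon dioxide, `O=[C:8]=[O:9]`, built from C8, O9 and the carbonyl oxygen. C8 gives up C4 and keeps both oxygens, and O9 gives up C2 and keeps C8. The other is `[CH2:4]=[C:2](C)CC(=O)OC`, in which C2 and C4 are the two ends of a double bond, with the methyl group and the ester side chain on C2 and a terminal methylene at C4. The product alkene has no stereocentre. Every atom of the reactant reappears in one of the two products, and none of the bonds in the methyl ester group stands among those that change.

Energies are electronic, at B3LYP-D3(BJ)/def2-SVP; the barrier is counted from the minimum at the reactant end of the path; each number in a solvent rests on single points at the gas-phase geometries and is set against the gas phase; 0.5 kcal/mol or less counts as about the same. For this ring opening the calculation finds a barrier of 32.1 kcal/mol in the gas phase. Acetonitrile lowers the barrier by 3.5 kcal/mol in the conductor-like model and lowers it by 3.2 kcal/mol in SMD. Toluene lowers the barrier by 1.8 kcal/mol in the conductor-like model and lowers it by 1.3 kcal/mol in SMD. In the conductor-like model the barrier comes out 1.7 kcal/mol lower in acetonitrile than in toluene. The charges are IAO charges. The labelled atoms are C2, the ring carbon with the methyl group and the ester side chain; C4, the ring methylene; C8, the carbonyl carbon; and O9, the ring oxygen: C4-C8 and C2-O9 break, while C4-C2 and O9-C8 each rise to a double bond. Signs aside, the labelled atoms bear 0.28 e more charge at the transition state than at the reactant end of the path. In every 100 steps computed alike whose labelled atoms bear over 0.10 e more charge, signs aside, at the transition state, acetonitrile in the conductor-like model lowers the barrier in 73, raises it in 7 and leaves it about the same in 20: this step belongs to the 73 with the lower barrier; in SMD acetonitrile lowers this step's barrier.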